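We have a short carbon chain on the board: one carbon carries a methyl group and an N-methylhydroxylamino group, its neighbour carries an amino group and a hydroxyl group.

`C[N:4](O)[CH:2](C)[CH:1](N)[OH:5]>>C[N:4](O)[CH:1](N)[CH:2](C)[OH:5]`

The two substituents trade places across the central carbon-carbon bond. C1-N4 and C2-O5 form, C1-O5 and C2-N4 break, and the four reacting atoms make a ring of four at the transition state.

In e, and in the order reactant end of the path, transition state, product end, the labelled atoms bear these IAO charges, at B3LYP-D3(BJ)/def2-SVP: C1 0.17, 0.15, 0.08; O5 -0.55, -0.73, -0.55; C2 0.00, 0.08, 0.12; N4 -0.10, -0.27, -0.11.

O5 is the hydroxyl oxygen and N4 is the nitrogen that bears a methyl group and a hydroxyl group of its own; for these two migrating atoms, of the three places it is at the transition state that O5 is most negative: by 0.18 e against the reactant end of the path, by 0.18 e against the product end; of the three places it is at the transition state that N4 is most negative: by 0.17 e against the reactant end of the path, by 0.16 e against the product end. Among the four ring atoms, on the way to the transition state O5 and N4 have become more negative by 0.18 e and 0.17 e: the two largest such shifts among the labelled atoms.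

The Wiberg bond orders (IAO basis, at B3LYP-D3(BJ)/def2-SVP) of the bonds that change, again at the reactant end of the path, the transition state and the product end: C1-N4 0.03, 0.20, 0.97; C2-O5 0.03, 0.38, 0.98; C1-O5 0.93, 0.21, 0.03; C2-N4 0.99, 0.33, 0.01.

C1 is the carbon that keeps its amino group throughout, and both bonds named here end at it: of the bonds that form or break, C1-O5, which breaks, has come furthest at the transition state, 80% of its change in bond order, and C1-N4, which forms, least, 18%. C2 is the carbon with the methyl group, and the oxygen arrives there. The transition state has a single imaginary frequency of 732i cm-1; of the stretching of the four forming and breaking bonds in that mode C2-O5 makes up the largest share, 39%.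

The Wiberg orders of an atom's own changing bonds, summed at the reactant end of the path, then at the transition state, then at the product end: O5 (C2-O5 and C1-O5): 0.96, 0.59, 1.01, with its lowest value at the transition state; N4 (C1-N4 and C2-N4): 1.02, 0.53, 0.98, with its lowest value at the transition state.

Where a labelled atom with two or more changing bonds is more negative at the transition state than at either end of the path, the sum of these bonds' orders is lowest at the transition state, by 0.10 or more against both ends, in 95 of every 100 such atoms in the steps computed for this set as this one was, neither lowest nor highest by that much in 5, and highest in 0; O5 belongs to the 95 with the lowest sum at the transition state; N4 belongs to the 95 with the lowest sum at the transition state.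

For this exchange of hydroxyl and hydroxylamino groups between C1 and C2 the calculation finds a barrier in electronic energy above the minimum at the reactant end of the path at ωB97M-V/def2-TZVP//B3LYP-D3(BJ)/def2-SVP in the gas phase that comes to 91.2 kcal/mol.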